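`CCOC(=O)[C:6]#[N+:4][S-:1].C[C:2](C)=[CH:5]OC(F)(F)F`

The ester group sits on C6 of the left-hand molecule. Next to it stand N4 and the terminal S1, which carry the formal plus and minus charges. In the right-hand molecule C2 bears two methyl groups, while C5 bears one hydrogen and the trifluoromethoxy group. Drawn in full, the step is `CCOC(=O)[C:6]#[N+:4][S-:1].C[C:2](C)=[CH:5]OC(F)(F)F>>CCOC(=O)[C:6]1=[N:4][S:1][C:2](C)(C)[C@@H:5]1OC(F)(F)F`.

As drawn, from left to right, this step is a 1,3-dipolar cycloaddition of a nitrile sulfide to an alkene.

What must change? C6-C5 forms, S1-C2 forms, C6-N4 drops from a triple to a double bond, and C5-C2 drops to a single bond. The product holds a five-membered ring.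

What might the structures alone suggest about the barrier? The forecaster reasoned that the ester group should make C6 electrophilic. The ether oxygen was thought to donate into C5. The forecaster thought the trifluoromethyl group would drain some of that donation. It reasoned that sulfur would tolerate the two methyl groups on C2 at a small penalty.

And what of the energy released? The forecaster argued that two strong single bonds would be gained for a pi bond and the weak dipole bonding. It thought the new ring would carry a small penalty. The forecaster expected a downhill step.

How high is the saddle point? Energies are given in electronic energy at ωB97M-V/def2-TZVP//B3LYP-D3(BJ)/def2-SVP in the gas phase, unless something else is named, and a barrier is counted from the separated molecules. The calculation gives a barrier in electronic energy above the separated molecules at ωB97M-V/def2-TZVP//B3LYP-D3(BJ)/def2-SVP in the gas phase that comes to 9.5 kcal/mol. The blind forecast of 10.0 kcal/mol for the barrier in electronic energy above the separated molecules at ωB97M-V/def2-TZVP//B3LYP-D3(BJ)/def2-SVP in the gas phase lies 0.5 kcal/mol over the calculated value and counts as a hit.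

What does that barrier become in the other kinds of energy? Zero-point energy comes first, with a barrier in electronic energy with zero-point energy above the separated molecules at ωB97M-V/def2-TZVP//B3LYP-D3(BJ)/def2-SVP in the gas phase that comes to 10.1 kcal/mol. Enthalpy then brings a barrier in enthalpy above the separated molecules at ωB97M-V/def2-TZVP//B3LYP-D3(BJ)/def2-SVP in the gas phase that comes to 9.7 kcal/mol.

The free energy of activation is the difference in Gibbs free energy between the saddle point and the separated reactants, the quantity that governs the rate of the step. Its harmonic form stands at a barrier in free energy (harmonic, 1 atm) above the separated molecules at ωB97M-V/def2-TZVP//B3LYP-D3(BJ)/def2-SVP in the gas phase that comes to 24.1 kcal/mol. Going from electronic energy to free energy (harmonic, 1 atm) at B3LYP-D3(BJ)/def2-SVP in the gas phase raises the barrier, counted from the separated molecules, by 14.6 kcal/mol.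

What do the low modes and the standard state do to it? The Grimme treatment yields a barrier in free energy (low modes after Grimme, 1 atm) above the separated molecules at ωB97M-V/def2-TZVP//B3LYP-D3(BJ)/def2-SVP in the gas phase that comes to 24.7 kcal/mol. The change of standard state then brings a barrier in free energy (low modes after Grimme, 1 M) above the separated molecules at ωB97M-V/def2-TZVP//B3LYP-D3(BJ)/def2-SVP in the gas phase that comes to 22.8 kcal/mol. Its harmonic counterpart is a barrier in free energy (harmonic, 1 M) above the separated molecules at ωB97M-V/def2-TZVP//B3LYP-D3(BJ)/def2-SVP in the gas phase that comes to 22.2 kcal/mol.

Where does the step lead? The path ends with a reaction energy of -46.9 kcal/mol in electronic energy between the minima at the two ends of the path at ωB97M-V/def2-TZVP//B3LYP-D3(BJ)/def2-SVP in the gas phase. The same path carries a reaction energy of -35.7 kcal/mol in electronic energy between the minima at the two ends of the path at B3LYP-D3(BJ)/def2-SVP in the gas phase. The two sides show a reaction energy of -54.4 kcal/mol in electronic energy between the separate, relaxed molecules of the two sides at ωB97M-V/def2-TZVP//B3LYP-D3(BJ)/def2-SVP in the gas phase. The blind forecast of -45.0 kcal/mol for the reaction energy in electronic energy between the separate, relaxed molecules of the two sides at ωB97M-V/def2-TZVP//B3LYP-D3(BJ)/def2-SVP in the gas phase lies 9.4 kcal/mol over the calculated value.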